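The first reaction: `C[C@H:11]1[C@H]2[CH2:8]O[C@H:6]21>>C[CH2:11]C1[CH-:8][O+]=[CH:6]1`. I go through the named atoms one by one. C11 is a ring carbon. It carries the methyl group and one hydrogen. C6 is a ring carbon too. It carries one hydrogen and is bonded to the ring oxygen and to C11. C8 is the ring methylene carbon, bonded to that same oxygen. H8 is one of the hydrogens on C8. One ring carbon has no label. It carries one hydrogen and is bonded to C11, C6 and C8.

Now the rings. C11, C6 and the unlabelled carbon make a ring of three carbons. C6, the oxygen, C8 and the unlabelled carbon make a ring of four atoms. The two rings share the bond between C6 and the unlabelled carbon. The remaining hydrogens sit on the methyl carbon.

Next, the changes. C8-H8 breaks. C11-H8 forms. C11-C6 breaks, and the ring of three carbons opens. H8 has travelled from C8 to C11. C11 stays bonded to the unlabelled carbon and to its methyl group. It now holds two hydrogens, H8 among them, and that makes an ethyl group on the ring. The ring of four atoms stays. C8 now has one hydrogen and a formal negative charge. The oxygen has a formal positive charge and a double bond to C6. None of this charge is drawn in the reactant.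

The second reaction: `C=[c:2]1o[cH:7][c:5](O)[c:10]1=C>>C=[C:2]1O[CH:7]1[C:5](O)=[C:10]=C`. C2 is a ring carbon bonded to the ring oxygen, and it carries an exocyclic methylene group. C10 is its ring neighbour and carries the other exocyclic methylene group. C5 is the next ring carbon, and it bears the hydroxyl group. C7 closes the circuit. It carries the one hydrogen on the ring and is bonded to C5 and to the ring oxygen. The ring has five atoms, four carbons and the oxygen. The hydrogens sit on the two methylene ends, on C7 and on the hydroxyl oxygen.

Now its changes. C2-C10 breaks, and the ring of five atoms opens. C2-C7 forms, and a new ring of three atoms closes: C2, C7 and the oxygen. C5-C7 drops to a single bond. C5-C10 rises to a double bond. C10 then stands between two double bonds, one to C5 and one to its methylene end. C2 keeps its methylene group, and C5 keeps its hydroxyl group. Every hydrogen stays on its atom. At the transition state the reacting atoms form a ring of four atoms. C2, C7, C5 and C10 make that circuit.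

I lay the two drawings side by side. Each reactant holds an oxygen in a ring, and each product does too. Each reaction breaks one carbon-carbon ring bond. The ring in the first product is the reactant's ring of four atoms, now with a double bond to its oxygen. The small ring in the second product is new. One reaction moves a hydrogen between two carbons. The other moves none. The first product is drawn with two formal charges, the second with none.

Put in terms of the atoms at the changing bonds, one or more of the bonds that form or break in the first reaction end at a hydrogen atom, in the second reaction none does; both start from one molecule and end as one; the two are paired because their electronic barriers lie within 5.0 kcal/mol, their heavy atoms within three, they share no molecule and are not of one class.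

The methyl group stands on C11, an atom at the changing bonds. The hydroxyl group stands on C5, also such an atom.

The level is ωB97M-V/def2-TZVP on geometries from B3LYP-D3(BJ)/def2-SVP in the gas phase throughout; each barrier is counted from the minimum at the reactant end of the path. A frequency calculation at B3LYP-D3(BJ)/def2-SVP gives the zero-point and thermal terms; the temperature is 298.15 K.

The first reaction's barrier in kcal/mol: electronic energy 90.9; with zero-point energy 86.0; enthalpy 86.2; free energy (harmonic, 1 atm) 85.9; free energy (low modes after Grimme, 1 M) 85.9.

The second reaction's barrier in kcal/mol: electronic energy 94.8; with zero-point energy 91.5; enthalpy 91.7; free energy (harmonic, 1 atm) 91.3; free energy (low modes after Grimme, 1 M) 91.2.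

From 1 atm to 1 M neither free-energy barrier moves: in each reaction one species becomes one saddle point. Apart from the standard state, the last step moves the first reaction's barrier by about 0.0 and the second's by about 0.0 kcal/mol: the low modes' treatment after Grimme.

In electronic energy the second reaction's barrier is the higher by 3.9 kcal/mol, in free energy (low modes after Grimme, 1 M) by 5.3 kcal/mol: the gap has grown by 1.4 kcal/mol. Step by step, the first reaction's barrier less the second's changes by -1.6 with zero-point energy, by 0.0 on the way to enthalpy, by +0.1 on the way to free energy and by +0.1 kcal/mol in the last step; a plus raises the first reaction's barrier against the second's. The largest of the four parts is that of zero-point energy; among pairs of this kind (a hydrogen at the changing bonds in one reaction alone; both from one molecule to one) chosen as this one is, computed alike, in which one step leads at all, it is that step in 74 of every 100. Adding zero-point energy moves the first reaction's barrier by -4.9 and the second reaction's by -3.3 kcal/mol: the first reaction's step is the lower.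

C8-H8 sits on the ring methylene carbon that is bonded to the oxygen. Before anything changes the first reaction has eight bonds to hydrogen as drawn, the second six. The first reaction has eight modes above 2,500 cm-1 in the reactant and seven at the saddle point; the second has six and six; in both the first count equals the number of bonds to hydrogen atoms; C8-H8, the one bond to hydrogen that breaks in the first reaction, stands beside one such mode that is missing at its saddle point; the second reaction has no bond to hydrogen that breaks and keeps every such mode.

The modes above 2,500 cm-1 move the first reaction's barrier by -4.6 and the second's by -0.4 kcal/mol: the first reaction's part is the lower; all other modes together move the first's by -0.3 and the second's by -2.9 kcal/mol.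

In this pair, as in 79 of 100 of its kind, the lower zero-point step is that of the reaction with a hydrogen among the atoms whose bonds form or break; here every pair of the kind is counted, whichever step leads, and only the two zero-point steps are compared.

Stretches of bonds to hydrogen make up the modes above 2,500 cm-1; the first reaction's saddle point has one such stretch fewer than the reactant, that of the bond to hydrogen that breaks, and that stretch's zero-point energy comes off the barrier; all other modes together close again 2.6 kcal/mol of the gap of 4.2 kcal/mol that the modes above 2,500 cm-1 put between the two zero-point steps.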